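Start with the bonds, and follow the atom labels as you go. In `O=[CH:4][c:6]1o[n:7][cH:1][n:2]1` the hydrogen H4 sits on the aldehyde carbon C4, and C4 hangs on the ring carbon C6. In `O=[C:4]=[C:6]1O[NH:7][CH:1]=[N:2]1` that same hydrogen sits on the ring nitrogen N7. What has to happen, then? C4-H4 breaks and N7-H4 forms. The drawn structures show you what goes along with this. C4-C6 rises to a double bond, and C4 keeps its double bond to oxygen. Inside the heterocycle, C6-N2 drops to a single bond, N2-C1 rises to a double bond, and C1-N7 drops to a single bond. Count them: six bonds change in this single step.

What does the saddle point look like? The reacting atoms form a ring of five atoms there.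

Now to the matter of today. The saddle point and the minima on both sides of it were optimised at B3LYP-D3(BJ)/def2-SVP, and every other level you will meet is a single point on those geometries. How high is the barrier, and how much does the number move when you change the level? Before any energy you need the convention: barriers are counted from the minimum at the reactant end of the path; unless something else is named they are given in electronic energy, in the gas phase, at B3LYP-D3(BJ)/def2-SVP.

Take the geometry's own level to begin with, where the calculation gives a 95.0 kcal/mol barrier in electronic energy above the minimum at the reactant end of the path at B3LYP-D3(BJ)/def2-SVP in the gas phase. Leave the dispersion term out, and the calculation gives a 96.3 kcal/mol barrier in electronic energy above the minimum at the reactant end of the path at B3LYP/def2-SVP//B3LYP-D3(BJ)/def2-SVP in the gas phase. Go on to the next level, and you find a 96.7 kcal/mol barrier in electronic energy above the minimum at the reactant end of the path at M06-2X/def2-TZVP//B3LYP-D3(BJ)/def2-SVP in the gas phase. The last level in our row gives a 94.9 kcal/mol barrier in electronic energy above the minimum at the reactant end of the path at ωB97M-V/def2-TZVP//B3LYP-D3(BJ)/def2-SVP in the gas phase.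

And the reaction energy? In the same order, the calculation gives a 43.4 kcal/mol reaction energy in electronic energy between the minima at the two ends of the path at B3LYP-D3(BJ)/def2-SVP in the gas phase. Next comes a 43.5 kcal/mol reaction energy in electronic energy between the minima at the two ends of the path at B3LYP/def2-SVP//B3LYP-D3(BJ)/def2-SVP in the gas phase. Then you have a 44.0 kcal/mol reaction energy in electronic energy between the minima at the two ends of the path at M06-2X/def2-TZVP//B3LYP-D3(BJ)/def2-SVP in the gas phase. The row ends with a 45.2 kcal/mol reaction energy in electronic energy between the minima at the two ends of the path at ωB97M-V/def2-TZVP//B3LYP-D3(BJ)/def2-SVP in the gas phase.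

Now set the barriers against the geometry's own level, again one after another. As for the dispersion term, at B3LYP-D3(BJ)/def2-SVP, in electronic energy, the D3(BJ) dispersion term lowers the barrier, counted from the minimum at the reactant end of the path, by 1.3 kcal/mol. For the next level, the calculation says that in electronic energy in the gas phase, the change from B3LYP-D3(BJ)/def2-SVP to M06-2X/def2-TZVP//B3LYP-D3(BJ)/def2-SVP raises the barrier, counted from the minimum at the reactant end of the path, by 1.7 kcal/mol. And for the last one, in electronic energy in the gas phase, the change from B3LYP-D3(BJ)/def2-SVP to ωB97M-V/def2-TZVP//B3LYP-D3(BJ)/def2-SVP moves the barrier, counted from the minimum at the reactant end of the path, by 0.1 kcal/mol, which counts as about the same.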